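`Clc1ccccc1/[CH:6]=[CH:4]/[CH2:9][O:5][C:8](C(Cl)(Cl)Cl)=[NH:7]`

Two bonds to watch, N7-C6 and O5-C9: here is the step that involves them, `Clc1ccccc1/[CH:6]=[CH:4]/[CH2:9][O:5][C:8](C(Cl)(Cl)Cl)=[NH:7]>>Clc1ccccc1[C@H:6]([NH:7][C:8](C(Cl)(Cl)Cl)=[O:5])[CH:4]=[CH2:9]`. The step drawn here, read from left to right, is a [3,3]-sigmatropic rearrangement of an allylic imidate to an amide (the Overman type).

Which way does each bond go? N7-C6 forms, and O5-C9 breaks. What do you have on the left? The reactant `[NH:7]=[C:8]([O:5][CH2:9]/[CH:4]=[CH:6]/c1ccccc1Cl)C(Cl)(Cl)Cl` is the allylic imidate. Start at C8: it carries a trichloromethyl group, a double bond to N7 and a single bond to O5. N7 bears one hydrogen. O5 is joined to C9, a methylene carbon, and C9 is joined to C4. C4 bears one hydrogen and shares a double bond, drawn trans, with C6, and C6 bears one hydrogen and the ortho-chlorophenyl group.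

And on the right? The product `[CH2:9]=[CH:4][C@@H:6]([NH:7][C:8](=[O:5])C(Cl)(Cl)Cl)c1ccccc1Cl` is the amide. Look at C6 there: its four partners are its hydrogen, the aryl ring, N7 and C4, all different, and the drawing gives this carbon one configuration. C9 is now the methylene end of a vinyl group on C6.

What becomes of the other bonds in this chain? C8-O5 rises to a double bond, and N7-C8 drops to a single bond. C9-C4 rises to a double bond, and C4-C6 drops to a single bond. At the saddle point, the reacting atoms form a ring of six atoms, in a chair.

The barriers told here are electronic energies, all at B3LYP-D3(BJ)/def2-SVP; barriers are heights above the reactant at its lowest located minimum; nothing was optimised in a solvent model: the gas-phase geometries are kept, and the energy in such a model is computed on them as they are. In the gas phase this step's barrier is 28.5 kcal/mol; in a conductor-like polarizable continuum model of toluene it is 27.3 kcal/mol: the change of medium shifts the barrier by -1.2 kcal/mol. Among the steps counted for the class, 395 in all, the median shift of the barrier is -1.0 kcal/mol; eight of ten lie between -1.7 kcal/mol and -0.2 kcal/mol; this step, itself counted, lies within that span. Turning to a further step of this class, the class's rule gives that step's barrier in the conductor-like model of toluene as the one in the gas phase less 1.0 kcal/mol, in most cases within 0.8 kcal/mol, the farthest that the span runs from its median; the margin is as wide as the shift scatters in the class and says nothing of a model's accuracy; at 0.8 kcal/mol the margin is over half of the median's 1.0 kcal/mol: the rule says which way the barrier shifts rather than how far. Carried out on this step, the rule gives 28.5 kcal/mol less 1.0 kcal/mol, that is 27.5 kcal/mol; computed in the conductor-like model of toluene, the barrier is 27.3 kcal/mol, a distance of 0.2 kcal/mol, inside the margin; with nothing taken off the gap would be 1.2 kcal/mol.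

How often such an estimate holds was counted on some computed cases of the class; for further cases it may hold less often.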